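The ring where the bonds change has five atoms at the saddle point, and they come from this reaction: `N#C[C:8]#[N+:2][O-:9].CC(=O)/[CH:4]=[CH:5]/C(F)(F)F>>CC(=O)[C@H:4]1[O:9][N:2]=[C:8](C#N)[C@@H:5]1C(F)(F)F`. Three of those atoms belong to the nitrile oxide `N#C[C:8]#[N+:2][O-:9]`: C8, N2 and O9 form a chain as drawn, with C8 triple-bonded to N2 and N2 singly bonded to O9. N2 carries the formal positive charge and O9 the formal negative one. C8 also bears a cyano group, so this partner has two carbon-nitrogen triple bonds, and only C8-N2 takes part. The other two atoms are C4 and C5 of the enone `CC(=O)/[CH:4]=[CH:5]/C(F)(F)F`. They share the carbon-carbon double bond, drawn trans: C4 carries the acetyl group, C5 carries the trifluoromethyl group, and each carries one hydrogen.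

What has to happen can be read from the product `CC(=O)[C@H:4]1[O:9][N:2]=[C:8](C#N)[C@@H:5]1C(F)(F)F`. Going around its ring atom by atom, O9 is joined to C4, C4 to C5, C5 to C8, C8 to N2, and N2 back to O9. Two bonds are new, C8-C5 and O9-C4, so both ends of the three-atom chain end up on the two alkene carbons. C8 takes C5, the carbon with the trifluoromethyl group, and O9 takes C4, the carbon with the acetyl group. The formal charges are gone in the product: N2 and O9 are neutral as drawn. The cyano group stays on C8, and C4 and C5 are now stereocentres, each still with its hydrogen. Every atom of both partners ends up in the one product, and nothing leaves. At the saddle point of this closure, the acetyl carbonyl group is s-cis to the reacting C4-C5 double bond.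

No structure was relaxed in a solvent: each number there rests on single points at the gas-phase geometries and is set against the gas phase; energies are electronic, at B3LYP-D3(BJ)/def2-SVP, the barrier counted from the complex of the two partners; 0.5 kcal/mol or less counts as about the same. For this ring closure the calculation finds a barrier of 13.4 kcal/mol in the gas phase. Acetonitrile raises the barrier by 0.2 kcal/mol in the conductor-like model and raises it by 0.4 kcal/mol in SMD: both count as about the same as in the gas phase. Toluene raises the barrier by 0.1 kcal/mol in the conductor-like model and raises it by 0.7 kcal/mol in SMD: the first counts as about the same as in the gas phase. Between the two solvents in the conductor-like model the barrier differs by 0.1 kcal/mol, which counts as about the same. The charges are IAO charges. The labelled atoms are C8, N2 and O9 of the nitrile oxide and C4 and C5 of the enone as drawn: C8-C5 and O9-C4 form, C8-N2 drops to a double bond, C5-C4 drops to a single bond, and N2-O9 is drawn single on both sides. At the transition state the labelled atoms bear 0.14 e less charge, signs aside, than at the reactant end of the path. Take 100 steps computed alike whose labelled atoms bear over 0.10 e less charge, signs aside, at the transition state: acetonitrile in the conductor-like model lowers the barrier in 31 of them, leaves it about the same in 37 and raises it in 32; this step is among the 37 with about the same barrier; in SMD acetonitrile leaves this step's barrier about the same.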